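`COC(OC)[CH2:8][C:3]Cl`

H8-C3 forms and H8-C8 breaks in the reaction as drawn: `COC(OC)[CH2:8][C:3]Cl>>COC(OC)/[CH:8]=[CH:3]/Cl`.

As drawn, from left to right, this step is a 1,2-shift of hydrogen in a singlet carbene.

What is the reactant? It is one open-chain molecule with five carbon atoms. Two of them are the methyl carbons of two methoxy groups. Both methoxy oxygens are bonded to a single carbon, which also carries one hydrogen; this is an acetal carbon. The acetal carbon is bonded to C8, and C8 is bonded to C3.

What stands at the two reacting atoms? C8 bears the acetal carbon, C3, H8 and one further hydrogen, four single bonds in all. C3 bears C8 and a chlorine atom. Those two bonds are all that C3 has, and C3 is the carbene carbon of the drawn structure.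

Which bonds change? H8-C8 breaks and H8-C3 forms in the same step, and C8-C3 rises to a double bond.

What stays as drawn? The chlorine remains on C3, and the acetal carbon remains on C8 with its hydrogen and its two methoxy groups. Reactant and product each are one molecule with the same atoms, so the two are isomers.

What does each reacting atom bear in the product? C3 bears the chlorine and the former H8, C8 bears the acetal carbon and one hydrogen, and the new double bond joins the two atoms.

In this class one molecule passes through the saddle point; level, geometries and harmonic frequencies: B3LYP-D3(BJ)/def2-SVP; an ideal gas, 298.15 K, 1 atm; barriers count from the reactant at its lowest located minimum.

From electronic to Gibbs free energy a barrier adds three changes: zero-point energy, thermal enthalpy, and entropy times minus the temperature.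

In electronic energy 12.5 kcal/mol, in free energy 10.2 kcal/mol: this reaction's correction comes to -2.3 kcal/mol.

By itself the entropy term is -0.2 kcal/mol: on one molecule's way to the saddle point, translation and nearly all rotation stay as they were.

Four in five of 117 counted reactions of the class show a correction from -2.6 kcal/mol to -0.8 kcal/mol, median -1.6 kcal/mol; here it lies inside that range.

What to try on a further reaction of the class: take off 1.6 kcal/mol, allow a margin of 1.0 kcal/mol; at least four cases in five stayed inside that.

For this reaction the median correction gives 10.9 kcal/mol, the computed barrier 10.2 kcal/mol: a gap of 0.7 kcal/mol, inside the margin.

How often such an estimate holds was counted on some computed cases of the class; for further cases it may hold less often.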